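`C[C:9]#[N+:1][C-:6](c1ccc(C(F)(F)F)cc1)[CH:3]=[CH2:8]>>C[C:9]1=[N:1][C:6](c2ccc(C(F)(F)F)cc2)=[CH:3][CH2:8]1`

`CO[C-:6]([CH:3]=[CH2:8])[N+:1]#[C:9]C>>CO[C:6]1=[CH:3][CH2:8][C:9](C)=[N:1]1`

The two reactions drawn here belong to one class: read from left to right, each is a 1,5-electrocyclisation of a C-vinyl nitrile ylide.

The two structures differ at one position, the group on C6. In the 4-(trifluoromethyl)phenyl member a benzene ring is bonded to C6 through one of its carbons, and the trifluoromethyl group stands para to that carbon. In the methoxy member the oxygen of a methoxy group is bonded to C6. Each reactant is an open chain of five heavy atoms, running C9, N1, C6, C3, C8, with a methyl group on C9 and a terminal methylene carbon at C8. The formal charges are positive on N1 and negative on C6; C9-N1 is drawn as a triple bond and C3-C8 as a double bond.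

The same bond changes are drawn in both reactions. C9-C8 forms, joining the two ends of the chain and closing the ring. C3-C8 drops to a single bond, C6-C3 rises to a double bond, and C9-N1 stands as a double bond in the product. The drawing breaks no bond. The varied group sits on C6, which is an atom of the new ring and one end of the new double bond, and is bonded to N1 and C3, the ring neighbours of C9 and C8. Each product is an uncharged five-membered ring holding one nitrogen, with C8 as its methylene carbon, the methyl group on C9 and the member's own group on C6.

The geometries come from B3LYP-D3(BJ)/def2-SVP for both kinds of energy, the harmonic frequencies from the same level; two barriers that lie 1.0 kcal/mol or less apart count as too close to call; all barriers here come from one level, B3LYP-D3(BJ)/def2-SVP, in the gas phase; the zero of both barriers is the reactant at its lowest located minimum; a free energy here means 298.15 K and an ideal gas at 1 atm for every molecule.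

The 4-(trifluoromethyl)phenyl member's barrier stands at 11.5 kcal/mol and the methoxy member's at 10.1 kcal/mol in electronic energy; between the two lies a gap of 1.4 kcal/mol, the methoxy member being the lower.

In free energy one finds a barrier of 12.4 kcal/mol for the 4-(trifluoromethyl)phenyl member and of 11.1 kcal/mol for the methoxy member; the methoxy member's is the lower by 1.3 kcal/mol.

The barriers move by +0.9 kcal/mol for the 4-(trifluoromethyl)phenyl member and by +1.0 kcal/mol for the methoxy member between electronic energy and free energy; the gap between the two, counted as the methoxy member's barrier less the 4-(trifluoromethyl)phenyl member's, changes from -1.4 kcal/mol to -1.3 kcal/mol, by 0.1 kcal/mol.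

With 117 pairs of 104 reactions of this class counted, the sizes of the moves have these medians: 0.8 kcal/mol for a barrier, 0.4 kcal/mol for a gap; for eight of ten gaps the move is 1.2 kcal/mol or less; among the 58 pairs with a called gap in electronic energy the order is the same in free energy for 43, the other way round for 1 and too close to call for 14; this pair is among those counted.

Turning to a further pair of the class, what the gap is in electronic energy serves as the estimate in free energy, and eight of ten stay within 1.2 kcal/mol of that; the barriers themselves move at least twice as far: 0.8 kcal/mol in the median against 0.4 kcal/mol; how true the harmonic treatment is lies outside these numbers.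

Worked on this pair: a move of 0.1 kcal/mol, within the allowance of 1.2 kcal/mol; the methoxy member has the lower barrier in electronic energy and in free energy alike: the order holds.

How often such an estimate holds was counted on some computed cases of the class; for further cases it may hold less often.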